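The forecaster thought first of the four-membered ring and of the one saturated carbon in it. The step as drawn is `N#C[C@@H:9]1[C:5](=O)[CH:2]=[C:1]1C(=O)C(F)(F)F>>N#C/[CH:9]=[C:1](\C(=O)C(F)(F)F)[CH:2]=[C:5]=O`. The ring consists of C1, C2, C5 and C9: C5 is the carbonyl carbon, C9 is the saturated carbon bearing the cyano group and a hydrogen, C2 bears a hydrogen, and C1 carries the trifluoroacetyl group. C5-C9 breaks, C5-C2 rises to a double bond, C1-C9 rises to a double bond, and C2-C1 drops to a single bond. In the open chain, C5 is the central carbon of the ketene, and C1 still carries the trifluoroacetyl group. The step drawn here, read from left to right, is an electrocyclic ring opening of a cyclobutenone to a vinylketene.

The forecaster reasoned that the carbonyl carbon offers an in-plane orbital to the forming ketene as the ring bond lengthens. It expected conjugation in the open chain to stabilize the vinylketene as well. The cyano group should take up the negative character developing at its end of the array. The trifluoroacetyl group should extend the conjugated system. The forecaster argued that electron withdrawal at both ends should lower the barrier, but it thought that the twisting of the cyano-bearing end should cost some energy. The forecaster inferred a figure for the barrier from these opposing effects. The breaking bond should be stretched at the transition state and should still be unsevered there. The forecaster judged that the step should gain conjugation without releasing a great deal of energy, and it concluded that the transition state should sit near the middle of the path.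

The comparison starts with the geometry of the ring. The optimised structures have C5-C9 at 1.59 Å at the reactant end of the path and C5-C9 at 2.10 Å at the transition state. The forecast of 2.12 Å for C5-C9 was 0.02 Å too long, which counts as a hit.

Next comes the path itself. The path has a single stage. The bonds at the saddle point are the following concern. Bond orders are Wiberg bond orders in the IAO basis and charges are IAO charges, at B3LYP-D3(BJ)/def2-SVP. The breaking bond shows a bond order of 0.40 for C5-C9 at the transition state, and C5-C9 has made 57% of its change in bond order. The other three ring bonds stand at a bond order of 1.26 for C5-C2, a bond order of 1.20 for C1-C9 and a bond order of 1.47 for C2-C1. As for the place of the saddle point on the path, the blind forecast that the transition state would be central holds: the transition state is central.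

The energies remain. Unless something else is named, an energy here is an enthalpy at ωB97M-V/def2-TZVP on geometries from B3LYP-D3(BJ)/def2-SVP in the gas phase, and a barrier is counted from the minimum at the reactant end of the path. The step as a whole comes out as a -3.8 kcal/mol reaction energy in enthalpy between the minima at the two ends of the path at ωB97M-V/def2-TZVP//B3LYP-D3(BJ)/def2-SVP in the gas phase. For the climb to the saddle point, the calculation arrives at a barrier in enthalpy above the minimum at the reactant end of the path at ωB97M-V/def2-TZVP//B3LYP-D3(BJ)/def2-SVP in the gas phase that comes to 22.1 kcal/mol. The blind forecast of 25.0 kcal/mol for the barrier in enthalpy above the minimum at the reactant end of the path at ωB97M-V/def2-TZVP//B3LYP-D3(BJ)/def2-SVP in the gas phase was 2.9 kcal/mol too high.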